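The question: how high is the barrier of the step below at each of four levels of theory, and how far does each value differ from the one at the level of the geometry?

The step as drawn is `C[C:1]1=[CH:3]C[CH:5]=[CH:2]1.COC(=O)C[CH:7]=[O:4]>>COC(=O)C[C@@H:7]1[C@@H:3]2C[C@@H:5]([CH:2]=[C:1]2C)[O:4]1`. In `C[C:1]1=[CH:3]C[CH:5]=[CH:2]1` a ring of five carbons carries a methyl group on C1, and a double bond joins C1 to C3. A second double bond joins C2 to C5, and a single bond joins C1 to C2. C3 and C5 are both bonded to the methylene carbon of the ring, and the methyl-bearing carbon C1 stands next to C3. In `COC(=O)C[CH:7]=[O:4]` the aldehyde carbon C7 is doubly bonded to O4 and carries a hydrogen and a methylene group, which leads on to the methyl ester group. Two bonds must form: C3-C7 and C5-O4. In the product `COC(=O)C[C@H:7]1[O:4][C@@H:5]2[CH:2]=[C:1](C)[C@H:3]1C2`, C1-C2 rises to a double bond, while C3-C1, C2-C5 and C7-O4 each drop to a single bond. As drawn, from left to right, this step is a hetero-Diels-Alder reaction of a diene with a heterodienophile.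

The saddle point and the minima on both sides were optimised at B3LYP-D3(BJ)/def2-SVP, and every other level here is a single point on those geometries. The transition state is exo, with the reacting atoms in a ring of six atoms. Two things are open. What barrier does each level give? What reaction energy does each level give?

Unless the sentence names something else, read every energy as electronic energy at B3LYP-D3(BJ)/def2-SVP in the gas phase and every barrier as measured from the separated molecules. The level of the geometry comes first: the step has a 14.2 kcal/mol barrier at B3LYP-D3(BJ)/def2-SVP in the gas phase, in electronic energy, above the separated molecules. A change of basis set yields a 13.0 kcal/mol barrier at B3LYP-D3(BJ)/6-31G(d)//B3LYP-D3(BJ)/def2-SVP in the gas phase, in electronic energy, above the separated molecules. The next level, with another functional and another basis set, yields a 14.1 kcal/mol barrier at PBE0-D3(BJ)/def2-TZVP//B3LYP-D3(BJ)/def2-SVP in the gas phase, in electronic energy, above the separated molecules. The remaining level, with a third functional, yields a 19.1 kcal/mol barrier at M06-2X/def2-TZVP//B3LYP-D3(BJ)/def2-SVP in the gas phase, in electronic energy, above the separated molecules.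

Now the reaction energies, in the same order of levels. The step starts here with a reaction energy of -12.9 kcal/mol at B3LYP-D3(BJ)/def2-SVP in the gas phase, in electronic energy, between the separate, relaxed molecules of the two sides. The change of basis set brings a reaction energy of -13.9 kcal/mol at B3LYP-D3(BJ)/6-31G(d)//B3LYP-D3(BJ)/def2-SVP in the gas phase, in electronic energy, between the separate, relaxed molecules of the two sides. The second functional brings a reaction energy of -16.5 kcal/mol at PBE0-D3(BJ)/def2-TZVP//B3LYP-D3(BJ)/def2-SVP in the gas phase, in electronic energy, between the separate, relaxed molecules of the two sides. The third brings a reaction energy of -14.0 kcal/mol at M06-2X/def2-TZVP//B3LYP-D3(BJ)/def2-SVP in the gas phase, in electronic energy, between the separate, relaxed molecules of the two sides.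

What remains is the size of each shift in the barrier, taken against the level of the geometry. For the change of basis set, going from B3LYP-D3(BJ)/def2-SVP to B3LYP-D3(BJ)/6-31G(d)//B3LYP-D3(BJ)/def2-SVP, in electronic energy in the gas phase, lowers the barrier, counted from the separated molecules, by 1.2 kcal/mol. For the second functional, going from B3LYP-D3(BJ)/def2-SVP to PBE0-D3(BJ)/def2-TZVP//B3LYP-D3(BJ)/def2-SVP, in electronic energy in the gas phase, moves the barrier, counted from the separated molecules, by 0.1 kcal/mol: the two values count as about the same. For the third, going from B3LYP-D3(BJ)/def2-SVP to M06-2X/def2-TZVP//B3LYP-D3(BJ)/def2-SVP, in electronic energy in the gas phase, raises the barrier, counted from the separated molecules, by 4.9 kcal/mol.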